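`C[C:2]#[CH:8].C[CH2:6][C:3]#[CH:1]`

Six atoms make up the ring in which everything changes at the saddle point: C8, C2, C1, C3, C6 and H6. What has to be known about them before any energy is asked for? The drawn structures tell it. The two molecules are `C[C:2]#[CH:8]` and `C[CH2:6][C:3]#[CH:1]`, and the product is `C[C:2](=[CH2:8])[CH:1]=[C:3]=[CH:6]C`. C2-C1 forms, joining the methyl-bearing alkyne carbon of one molecule to the terminal alkyne carbon of the other. C6-H6 breaks, and the same hydrogen is taken up at the other end of the ring, where C8-H6 forms. Within the ring, C2-C8 drops to a double bond, C1-C3 drops to a double bond, and C6-C3 rises to a double bond. C3 then carries two double bonds, one to C1 and one to C6.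

How high is the saddle point, and counted from where? A convention is needed for that: the level is B3LYP-D3(BJ)/def2-SVP in the gas phase and the energies are given in electronic energy, unless something else is named; a barrier is counted from the separated molecules. All structures were optimised at this level, the saddle point and the minima on both sides of it alike. With that settled, the calculation finds a barrier of 28.1 kcal/mol in electronic energy above the separated molecules at B3LYP-D3(BJ)/def2-SVP in the gas phase.

What do the other levels make of the same step? One of them yields a barrier of 36.1 kcal/mol in electronic energy above the separated molecules at M06-2X/def2-TZVP//B3LYP-D3(BJ)/def2-SVP in the gas phase. The next one puts down a barrier of 35.9 kcal/mol in electronic energy above the separated molecules at ωB97M-V/def2-TZVP//B3LYP-D3(BJ)/def2-SVP in the gas phase.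

Which way, and by how much, does each differ from the geometry's own level? Set against B3LYP-D3(BJ)/def2-SVP, M06-2X/def2-TZVP//B3LYP-D3(BJ)/def2-SVP raises the barrier, counted from the separated molecules, by 8.0 kcal/mol, both in electronic energy in the gas phase. Set against B3LYP-D3(BJ)/def2-SVP, ωB97M-V/def2-TZVP//B3LYP-D3(BJ)/def2-SVP raises the barrier, counted from the separated molecules, by 7.8 kcal/mol, both in electronic energy in the gas phase.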